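Look at the two drawn structures with me. The methyl member starts from `C[C:4]1=[C:7](O)[C:2](=[O:1])[NH:3]C1`, the hydroxy member from `O[C:7]1=[C:4](O)C[NH:3][C:2]1=[O:1]`. Each is a five-membered lactam ring with a hydroxy group on C7 and a carbonyl oxygen O1 on C2. What has to happen? N3-C2 breaks and N3-C4 forms, and you end with a three-membered ring that carries a ketene arm, as in `CC1(C(O)=C=O)CN1` and `O=C=C(O)C1(O)CN1`. The reacting atoms form a ring of four atoms at the transition state.

Where does the one change sit? On C4 itself, the carbon that receives the nitrogen: a methyl group in one reaction, a hydroxy group in the other. You cannot place a change nearer to the new bond than that.

What would you say from the structures alone? A forecaster reasoned that C4 takes the nitrogen lone pair and should go from a planar enol carbon to a tetrahedral one. It reasoned that a hydroxy group on C4 would feed electron density into the double bond and toward the carbonyl, and that this would stabilise the reactant. That stabilisation was expected to be lost as C4 pyramidalises, and the oxygen lone pairs were expected to repel the incoming nitrogen. The forecaster thought that the methyl group would donate weakly and would have nothing to give up. The forecaster therefore expected the methyl compound to reach its transition state more easily, with a penalty for the hydroxy compound.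

A word on conventions: barriers are counted from the minimum at the reactant end of the path; unless something else is named they are given in electronic energy, in the gas phase, at ωB97M-V/def2-TZVP//B3LYP-D3(BJ)/def2-SVP. Which of the two, then? The blind forecast that the methyl member would have the lower barrier does not hold: the barrier in electronic energy above the minimum at the reactant end of the path at ωB97M-V/def2-TZVP//B3LYP-D3(BJ)/def2-SVP in the gas phase for the methyl member, 92.7 kcal/mol, is higher than that for the hydroxy member, 81.2 kcal/mol. As for the size of the difference, the blind forecast of 4.0 kcal/mol for the gap by which the methyl member would lie below the other, both barriers taken in electronic energy above the minimum at the reactant end of the path at ωB97M-V/def2-TZVP//B3LYP-D3(BJ)/def2-SVP in the gas phase, came out 15.5 kcal/mol too large. Going from one member to the other, the barrier in electronic energy above the minimum at the reactant end of the path at ωB97M-V/def2-TZVP//B3LYP-D3(BJ)/def2-SVP in the gas phase of the hydroxy member lies 11.5 kcal/mol below that of the methyl member.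

Now go to the saddle points, and begin with the bond that ends on C4. In the optimised structures N3-C4 at the transition state of the hydroxy member, 1.75 Å, is shorter than that bond at the transition state of the methyl member, 1.81 Å. Before you ask how far each bond has changed, note that by bond order is meant the Wiberg bond order in the IAO basis, at B3LYP-D3(BJ)/def2-SVP. What of the rest? The calculation finds that the two members are about the same in the N3-C2 distance, the share of its change in bond order that N3-C4 has made and the share of its change in bond order that N3-C2 has made, all at the transition state. Within each structure, N3-C2 at the transition state of the methyl member, 1.76 Å, is shorter than N3-C4, 1.81 Å, while N3-C4 at the transition state of the hydroxy member, 1.75 Å, and N3-C2, 1.76 Å, are about the same. On the position along the path, the transition state is central in both members. Where does the step end? At the product minima the reaction energy in electronic energy between the minima at the two ends of the path at ωB97M-V/def2-TZVP//B3LYP-D3(BJ)/def2-SVP in the gas phase for the methyl member, 64.9 kcal/mol, is higher than that for the hydroxy member, 62.1 kcal/mol.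

And the N3-C4 distance beside the barrier?

In this pair the lower barrier in electronic energy above the minimum at the reactant end of the path at ωB97M-V/def2-TZVP//B3LYP-D3(BJ)/def2-SVP in the gas phase goes with the shorter N3-C4 distance at the transition state.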